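How high is the barrier for this hydride to reach the alkene? The drawing gives the step: `[RhH2+:1]<-1<-2(<-[P:4](C)(C)CC[P:5]1(C)C)(<-[OH]C)<-[CH:3]([C@H]1[C@H](CO)N=C(O1)c1ccc(cc1)Oc1ccccc1)=[CH2:6]2>>[RhH+:1]<-1(<-[OH]C)([C@@H:3]([C@H]2[C@@H](N=C(O2)c2ccc(Oc3ccccc3)cc2)CO)[CH3:6])<-[P:5](C)(C)CC[P:4]1(C)C`

The change drawn is an insertion of an alkene into one rhodium-hydrogen bond of a cationic dihydride. An arrow in the drawing marks a ligand atom that lends electrons to the metal, and arrows from neighbouring carbons stand for one side-on hold. The source of structures and energies is OrbMol v2, a neural network potential. Notes to self: read the metal first. The ligands of Rh1 at the start include bis(dimethylphosphino)ethane and methanol. Rh1 further holds H1, another hydride and the alkene C3-C6, with C6 as the terminal methylene. C3 carries an oxazoline ring, joined at the ring carbon next to oxygen. That ring has a hydroxymethyl group on the neighbouring carbon and a phenoxyphenyl group on the carbon between oxygen and nitrogen. One arrangement of the ligands was computed. The alkene starts lined up with the bond from Rh1 to H1, so no turn is in the barrier. The whole is a singly charged cation, computed without a counterion.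

The forecaster saw the drawing, the type of step and a note on the start, and no number. It took the metal for a cationic rhodium center bearing hydrides, with the compact, strongly donating diphosphine leaving it electron-rich but not crowded, and it reckoned that the positive charge made the side-on alkene a good donor. With H1 already in line with the alkene, it judged that little reorganization was needed and that H1 only had to slide across to C6. It saw C6 taking the hydrogen while C3 stayed on rhodium as a secondary alkyl, the less favorable outcome on steric grounds, though it thought the ring oxygen on the neighboring carbon and the compact methyl groups on phosphorus softened that, and it settled on a low barrier, slightly raised by the substituted carbon. A strong carbon-hydrogen bond and a rhodium-alkyl bond replacing a rhodium-hydrogen bond and a weak alkene hold told it the step ran clearly downhill, but it held back the release, as insertion left an open site that the new methyl group only partly filled through an agostic contact, with methanol still bound. It concluded that a low, exothermic step had an early saddle point, with Rh1-H1 stretching only modestly.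

Now the calculation, energies before geometry. OrbMol v2 aims to copy ωB97M-V/def2-TZVPD, and a small network trained at that level on like steps corrected the electronic energies. Zero-point energy is not part of the electronic energies, while a hydrogen moves in this step. Numbers mean gas-phase electronic energy, counted from the starting form. The step takes a climb of 4.4 kcal/mol to the saddle point. The barrier is that of one starting conformer. For the barrier the guess came to 6.0 kcal/mol, 1.6 kcal/mol too high. The second minimum sits 1.2 kcal/mol below the first. That leaves an activation barrier of 5.6 kcal/mol for the way back. The forecast of -12.0 kcal/mol for end minus start turned out 10.8 kcal/mol too low.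

Geometry next, starting with the bonds in play. C6-H1 forms, and Rh1-H1 and Rh1-C6 pass into an agostic contact. Rh1-H1 is 1.58 Å at the start, 1.63 Å at the saddle point and 1.85 Å at the end. The guess of 1.68 Å for Rh1-H1 at the transition state lay 0.05 Å too long. Rh1-C6 passes from 2.25 Å through 2.24 Å at the saddle to 2.32 Å. C6-H1 is 1.19 Å at the end. No length is given for C6-H1 at the transition state, where the method is less sure. The carbon framework comes after that. C3-C6 goes from 1.38 Å through 1.42 Å at the transition state to 1.50 Å, and Rh1-C3 passes from 2.15 Å at the saddle to 2.06 Å at the end. Then the phosphorus atoms: Rh1-P4 runs from 2.35 Å through 2.31 Å in the transition state to 2.22 Å, and Rh1-P5 moves from 2.26 Å through 2.31 Å at the saddle to 2.36 Å. Last line for the notes: at the end H1 and C6 are held by Rh1 in an agostic contact, which the drawing does not show.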